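The reactant end of the path holds two molecules, each with its bonds as drawn on the left of the reaction `FC(F)(F)c1cccc([N:4]=[N+:1]=[N-:8])c1.C/[CH:5]=[CH:2]\C=O>>C[C@H:5]1[N:4](c2cccc(C(F)(F)F)c2)[N:1]=[N:8][C@H:2]1C=O`. The step drawn here, read from left to right, is a 1,3-dipolar cycloaddition of an azide to an alkene. The azide is a chain of three nitrogen atoms: N4 carries the benzene ring, N1 in the middle carries the formal positive charge, and N8 at the end carries the formal negative charge. The benzene ring also bears a trifluoromethyl group, meta to N4. The alkene has a double bond between C5 and C2; C5 bears a methyl group, C2 bears an aldehyde group, and the two groups stand cis across that double bond. Comparing the two sides of the reaction, two bonds form: N4-C5 and N8-C2. N4, N1, N8, C2 and C5 are thereby linked in a five-membered ring. C5-C2 drops to a single bond. N4-N1 drops to a single bond. N8-N1 is drawn double on both sides. The nitrogen with the benzene ring thus ends up on the carbon with the methyl group, and the terminal nitrogen on the carbon with the aldehyde group. The drawn product is neutral at every atom, and C5 and C2 are stereocentres in it.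

For the path, energies are given in electronic energy at B3LYP-D3(BJ)/def2-SVP in the gas phase and a barrier is counted from the complex of the two partners, unless something else is named. By bond order is meant the Wiberg bond order in the IAO basis, by charge the IAO charge. The atom pairs to look at are N4 with C5 and N8 with C2. In the calculation, 2% into the stretch of the path in which the bonds change, the electronic energy at B3LYP-D3(BJ)/def2-SVP in the gas phase stands at 9.8 kcal/mol above the complex of the two partners; N4-C5 is 2.50 Å long (bond order 0.07), N8-C2 is 2.70 Å long (0.04). Where does the transition state lie? The transition state comes at 46% of the stretch of the path in which the bonds change. At the transition state the reacting atoms form a ring of five atoms, and the arrangement is s-cis: the oxygen of the carbonyl group on C2 stands on the same side of its bond to C2 as the double bond C5-C2. How high does the transition state stand? The saddle point carries a barrier of 19.3 kcal/mol at B3LYP-D3(BJ)/def2-SVP in the gas phase, in electronic energy, above the complex of the two partners. A further calculation gives a barrier of 22.6 kcal/mol at ωB97M-V/def2-TZVP//B3LYP-D3(BJ)/def2-SVP in the gas phase, in electronic energy, above the complex of the two partners. How far have the two forming bonds changed at that point? The two forming bonds have made 37% of their change in bond order at the transition state, on average: by that measure (under 40% early, over 60% late) it is early; where it lies on the way, in per cent of the stretch, is another measure. Along the path the bonds change in one stage.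

Beyond the saddle point, N4 with C5 and N8 with C2 are the pairs to read again. Then, 99% into the stretch of the path in which the bonds change, the electronic energy at B3LYP-D3(BJ)/def2-SVP in the gas phase stands at 7.9 kcal/mol below the complex of the two partners; N4-C5 is 1.55 Å long (bond order 0.90), N8-C2 is 1.57 Å long (0.92). The path goes on beyond the point at 99% of that stretch: the energy there is still 7.3 kcal/mol above the minimum at the product end of the path. For the step as a whole, the calculation gives a reaction energy of -15.2 kcal/mol at B3LYP-D3(BJ)/def2-SVP in the gas phase, in electronic energy, between the minima at the two ends of the path.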